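Student: How much does the barrier of this step differ from one level of theory to the next?

Tutor: Start with the bonds that have to be made and broken in `Clc1ccccc1[C:10]#[N+:4][N-:8][C:3]1=[C:1]([CH3:5])CCC1>>Clc1ccccc1/[CH:10]=[N:4]/[N:8]=[C:3]1/CCC[C:1]1=[CH2:5]`: H5-C5 breaks and H5-C10 forms. Now read the rest off the drawing. In the reactant, C5 is a methyl carbon on C1, and C1 is doubly bonded to C3 in a five-membered carbon ring. C3 carries N8, N8 carries N4, and N4 is triply bonded to C10, which bears the chlorophenyl ring. N4 has a formal plus charge and N8 a formal minus charge. The product carries no formal charges, and C5 is now a methylene end on C1. C5-C1 rises to a double bond, C1-C3 drops to a single bond, and C3-N8 rises to a double bond. The triple bond N4-C10 of the reactant is drawn double in the product.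

The step drawn here, read from left to right, is a [1,6] shift of hydrogen from a methyl group, cis to the dipole on the far carbon of the vinyl group, to the nitrile carbon of an N-vinyl nitrile imine, giving an azine. This shift is one of two rival steps of this nitrile imine, and this calculation does not show it to beat the other, ring closure to a 4H-pyrazole.

The saddle point and the minima on both sides were optimised at B3LYP-D3(BJ)/def2-SVP, the geometry's own level. Each other level in this answer is a single point on those structures. Two questions are open now. How high is the saddle point above the nitrile imine, and what does each further level do to that height? One convention comes before any energy: unless something else is named, barriers are counted from the reactant at its lowest located minimum and given in electronic energy, in the gas phase, at B3LYP-D3(BJ)/def2-SVP.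

Take the shifts in turn. Start with the level that keeps the functional and changes the basis set. Set against B3LYP-D3(BJ)/def2-SVP, B3LYP-D3(BJ)/6-31G(d)//B3LYP-D3(BJ)/def2-SVP lowers the barrier, counted from the reactant at its lowest located minimum, by 1.3 kcal/mol; both barriers are in electronic energy in the gas phase. Now take a level with another functional and another basis set. Set against B3LYP-D3(BJ)/def2-SVP, PBE0-D3(BJ)/def2-TZVP//B3LYP-D3(BJ)/def2-SVP moves the barrier, counted from the reactant at its lowest located minimum, by 0.5 kcal/mol: the two values count as about the same; both barriers are in electronic energy in the gas phase. One further pairing of functional and basis set remains. Set against B3LYP-D3(BJ)/def2-SVP, ωB97X-D/6-311+G(d,p)//B3LYP-D3(BJ)/def2-SVP moves the barrier, counted from the reactant at its lowest located minimum, by 0.9 kcal/mol: the two values count as about the same; both barriers are in electronic energy in the gas phase.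

And the heights themselves, beginning with the geometry's own level and then in the same order? The barrier in electronic energy above the reactant at its lowest located minimum in the gas phase, always with the saddle point and the minima on both sides as optimised at B3LYP-D3(BJ)/def2-SVP, comes to 26.8 kcal/mol at B3LYP-D3(BJ)/def2-SVP, 25.5 kcal/mol at B3LYP-D3(BJ)/6-31G(d), 26.3 kcal/mol at PBE0-D3(BJ)/def2-TZVP and 25.9 kcal/mol at ωB97X-D/6-311+G(d,p).

Now turn to the two ends of the step, the azine set against the nitrile imine. What does each level give for that difference? Beginning again with the geometry's own level, the calculation arrives at a -19.8 kcal/mol reaction energy in electronic energy between the reactant and the product, each at its lowest located minimum at B3LYP-D3(BJ)/def2-SVP in the gas phase. The level that keeps the functional and changes the basis set gives a -22.5 kcal/mol reaction energy in electronic energy between the reactant and the product, each at its lowest located minimum at B3LYP-D3(BJ)/6-31G(d)//B3LYP-D3(BJ)/def2-SVP in the gas phase. Next comes a -19.9 kcal/mol reaction energy in electronic energy between the reactant and the product, each at its lowest located minimum at PBE0-D3(BJ)/def2-TZVP//B3LYP-D3(BJ)/def2-SVP in the gas phase, and then a -26.3 kcal/mol reaction energy in electronic energy between the reactant and the product, each at its lowest located minimum at ωB97X-D/6-311+G(d,p)//B3LYP-D3(BJ)/def2-SVP in the gas phase.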